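Look at the reacting atoms of this step, and at what stands on them: `C[C:5](F)=[CH2:10].Fc1cc(F)cc([C:9](=[O:1])[O:7][OH:8])c1>>C[C@:5]1(F)[CH2:10][O:8]1.Fc1cc(F)cc([C:9]([OH:1])=[O:7])c1`. As drawn, from left to right, this step is an epoxidation of an alkene by a peracid (the Prilezhaev reaction).

What sits on the alkene? C5 carries a fluorine and a methyl group, and C10 is a methylene end. And what sits next to the oxygen-oxygen link of the peracid? Its carbonyl carbon, C9, is bonded to a six-membered aromatic ring, and that ring carries two fluorines, each meta to C9. C9 holds O1 as its carbonyl oxygen and O7 as the oxygen of the chain. O7 is bonded to O8, and H8 stands on O8.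

What do you find on the right? One product is an epoxide, a three-membered ring of C5, C10 and O8, with C5 drawn as a stereocentre of one defined configuration. The other product is a difluorobenzoic acid, with C9 as its acid carbon.

Which bonds are new? C10-O8 and C5-O8 form, and O8 ends up bonded to both alkene carbons. H8-O1 forms as well, and O1 becomes the hydroxyl oxygen of the acid. Which bonds are gone? O8-O7 breaks, and O8 passes to the alkene. O8-H8 breaks, and H8 passes to O1. What becomes of the double bonds? C10-C5 drops to a single bond, C9-O1 drops to a single bond, and O7-C9 rises to a double bond.

Reaction energies are differences between the separate, relaxed molecules of the two sides; electronic energies in the gas phase are used throughout; one set of geometries, optimised at B3LYP-D3(BJ)/def2-SVP, serves both levels. For this step the calculation gives a reaction energy of -57.5 kcal/mol at M06-2X/def2-TZVP and of -54.5 kcal/mol at ωB97M-V/def2-TZVP; that is a shift of +3.0 kcal/mol. Among the 503 steps counted for this class, the shift has a median of +3.1 kcal/mol, eight of ten from +2.5 kcal/mol to +3.8 kcal/mol; this step is among those counted and lies inside that span. Given a further step of the class, the estimate of the reaction energy at ωB97M-V/def2-TZVP is the value at M06-2X/def2-TZVP plus 3.1 kcal/mol, usually to within 0.7 kcal/mol, that span's farthest reach from its median; what the margin covers is the shift's spread among the counted steps, not the error of either level. This step by the rule: -57.5 kcal/mol plus 3.1 kcal/mol comes to -54.4 kcal/mol; at ωB97M-V/def2-TZVP the calculation gives -54.5 kcal/mol, a gap of 0.1 kcal/mol, inside the margin.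

How often such an estimate holds was counted on some computed cases of the class; for further cases it may hold less often.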